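What happens to the bonds when the substrate meets the acetyl methylimidazolium and the isobutyrate, as drawn here: `CCCC[C@]1(CC)CS(=O)(=O)c2cc(OC)ccc2[C@@H](c2ccccc2)[C@H]1[OH:1].Cn1cc[n+:6]([C:8](C)=O)c1.CC(C)C(=O)[O-:4]>>CCCC[C@]1(CC)CS(=O)(=O)c2cc(OC)ccc2[C@@H](c2ccccc2)[C@H]1[O:1][C:8](C)=O.CC(C)C(=O)[OH:4].Cn1cc[n:6]c1`?

Let us read the drawing before anything else. O1 carries H1 and stands on a ring carbon. One neighbour of that carbon bears a butyl and an ethyl group, and the other neighbour bears a phenyl group. C8 is the acetyl carbon: it bears a methyl group and a doubly bonded oxygen, and it is joined to N6 of the positively charged ring. O4 is an oxygen of the isobutyrate, which bears the negative charge. Comparing the two sides, O1-C8 forms and H1-O4 forms, while C8-N6 breaks and O1-H1 breaks. As drawn, the step is an acyl transfer from an acyl imidazolium ion to an alcohol, with a carboxylate taking the proton.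

What could one foresee from this? The forecaster was shown the drawings, the changing bonds, the method and the questions, and no number. The forecaster expected a tightly bound ion pair in the gas phase, and that pairing should stabilise the reactants considerably. The forecaster expected the main cost to be the bending of the planar acyl group toward a tetrahedral carbon. That cost should be moderate because the leaving group would be excellent and the carboxylate would be a strong base in the gas phase. The forecaster reasoned that the groups flanking the alcohol would raise the barrier, and that the small acetyl group would limit the penalty.

For the geometry, the forecaster reasoned that the carboxylate would be far more basic than the neutral alcohol, so H1 should sit largely on O4 in the transition state. That should be what makes O1 nucleophilic enough. H1-O4 should therefore be only slightly longer than a normal hydroxyl bond. The forecaster expected C8-N6 to be stretched but not fully broken, because the imidazole should leave late, once the bond to O1 had substantially developed.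

How long are the bonds that break, and how long do the new ones become? The calculation finds C8-N6 measuring 1.46 Å at the path's start and O1-H1 at 0.99 Å in the path's first minimum. Next comes lengths of 1.85 Å for O1-C8 and 1.05 Å for H1-O4 and 1.53 Å for C8-N6 and 1.47 Å for O1-H1 at the saddle point. Then come O1-C8 at 1.35 Å at the path's product end and H1-O4 at 1.03 Å at the product end. For the proton: the blind forecast of 1.08 Å for H1-O4 at the saddle point proved 0.03 Å too long. The forecast of 1.65 Å for C8-N6 was 0.12 Å too long.

How far has each bond changed? Here GFN2-xTB gave the bond orders, of Wiberg's kind. The acetyl carbon carries O1-C8 with a bond order of 0.44 in the transition state and C8-N6 with a bond order of 0.79. The proton shows H1-O4 with a bond order of 0.66 and O1-H1 with a bond order of 0.16.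

Now the height of the step: barriers are counted from the reactant-side minimum, as gas-phase electronic energy; at the reactant end the molecules form a single complex. The origin of geometries and energies is a neural network potential named OrbMol v2. The potential mimics ωB97M-V with def2-TZVPD. Electronic energies were corrected by a small network taught on like steps at the potential's target DFT level. The computed step has a barrier that comes to 11.0 kcal/mol. The blind guess of 13.0 kcal/mol for the barrier ended up 2.0 kcal/mol too high. The step closes with a -25.6 kcal/mol reaction energy, from one end of the path to the other, the products staying together as one complex. The barrier counts from one arrangement and conformer of the partners, and a lower one is not ruled out. Zero-point energy is left out of the electronic energies, and a hydrogen moves in this step. The drawing leaves out a hydrogen bond from the former H1 to N6, present at the end. The path ends with the imidazole off the carbon, and a shallow adduct in between cannot be ruled out at the reference level.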